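The forecaster thought first of a methyl transfer tied to an addition, closed into a loop of four centres. For my own reference, the reaction is `C=[N:8][CH3:9].[H]/[N:3]=[C:1](/C)N>>C=[N:8][C:1](C)(N)[NH:3][CH3:9]`, with reactants `C=NC` and `[H]/N=C(/C)N` and the single product `C=NC(C)(N)NC`.

What the drawn structures say: N8-C1 forms, C9-N3 forms, and C9-N8 breaks. C1-N3 drops to a single bond. N8 keeps its double bond to the methylene carbon on both sides. The reacting atoms N8, C1, N3 and C9 make a ring of four atoms at the saddle point.

Now the forecast. The forecaster reasoned that a methyl carbon would want its two nitrogen partners on opposite sides in a line, and that the small ring should deny it this arrangement. The forecaster judged C1 to be a mediocre electrophile because of the amino and methyl groups it carries. It reasoned that N3 would be only a moderate nucleophile. The forecaster concluded that neither reactant would be activated enough to take much off the cost, so a high barrier was expected. On geometry, the forecaster pictured the methyl carbon sitting about evenly between the two nitrogens, so the partial bond from C9 to N3 should be strongly stretched. The forecaster thought the lone-pair addition of N8 to C1 would be the easiest part, so that contact was expected to be further along than the methyl shift though stretched beyond a normal single bond. The forecaster argued that the methyl shift should be almost symmetric in its heavy atoms and that the product would carry a crowded tetrahedral carbon, so a central transition state was expected.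

Geometry of the calculation next. The saddle point shows N8-C1 at 1.53 Å and C9-N3 at 2.24 Å and C9-N8 at 2.00 Å at the transition state. To judge how far each bond has changed I need a definition: by bond order is meant the Wiberg bond order in the IAO basis, by charge the IAO charge, at B3LYP-D3(BJ)/def2-SVP on the data set's geometries. On the addition bond, N8-C1 has made 85% of its change in bond order at the transition state. For the two bonds to the methyl carbon: C9-N3 has made 44% of its change in bond order, and C9-N8 has made 55% of its change in bond order. Setting the addition beside the methyl hand-over: at the transition state, N8-C1 is further along than C9-N3, and at the transition state, C9-N8 is less advanced than N8-C1. For the former double bond the calculation gives a C1-N3 bond order of 1.10 at the transition state. As an overall figure, on average the three forming and breaking bonds stand at 61% of their change in bond order, and the calculation gives a synchronicity of 0.80 at the transition state. The charges I want to remember are 0.33 e on C1 at the transition state and -0.58 e on N3.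

Energies now, with the convention noted once: energies are given in electronic energy at B3LYP-D3/TZVP in the gas phase, unless something else is named, and a barrier is counted from the separate reactants, each as the data set optimised it on its own. The saddle point and the energies, at B3LYP-D3/TZVP, come from the RGD1 data set, which assigned the saddle point to this reaction with a trained classifier and reports no path followed from it at a DFT level; ours, on the data set's geometries, are the bond orders and charges, at B3LYP-D3(BJ)/def2-SVP. The calculation gives a barrier of 79.8 kcal/mol in electronic energy at B3LYP-D3/TZVP in the gas phase (above the separate reactants, each as the data set optimised it on its own). Between the two sides it gives a reaction energy in electronic energy at B3LYP-D3/TZVP in the gas phase (between the molecules of the two sides, each as the data set optimised it on its own) that comes to 0.0 kcal/mol. For the back reaction it gives a 79.8 kcal/mol reverse barrier in electronic energy at B3LYP-D3/TZVP in the gas phase (above the product as the data set optimised it on its own).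

Verdicts, item by item. On the barrier: the blind forecast of 45.0 kcal/mol for the barrier in electronic energy at B3LYP-D3/TZVP in the gas phase (above the separate reactants, each as the data set optimised it on its own) lies 34.8 kcal/mol under the calculated value. On the addition bond: the blind forecast of 1.75 Å for N8-C1 at the transition state is 0.22 Å longer than the calculated value. On the methyl carbon's new bond: the forecast of 2.15 Å for C9-N3 is 0.09 Å shorter than the calculated value and counts as a hit. On the position of the transition state: the blind forecast that the transition state would be central does not hold: this is a late transition state.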